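Bonds to make and break in `COC(=O)[N-:8][N+:2](C)=[CH2:6].CO[C:3](C)=[CH2:5]>>COC(=O)[N:8]1[N:2](C)[CH2:6][C@:3](C)(OC)[CH2:5]1`: C6-C3 and N8-C5 form, C6-N2 drops to a single bond, and C3-C5 drops to a single bond. As drawn, from left to right, this step is a 1,3-dipolar cycloaddition of an azomethine imine to an alkene.

Going through the left side, the first reactant is `COC(=O)[N-:8][N+:2](C)=[CH2:6]`. Its reacting end is the three-atom run N8, N2, C6. N8 carries the formal negative charge and a methoxycarbonyl group. N2 carries the formal positive charge and a methyl group. C6 is a methylene end with two hydrogens. Note to self: the two formal charges stand on neighbouring atoms, so this molecule is neutral overall. The second reactant, `CO[C:3](C)=[CH2:5]`, is an alkene with both of its substituents on one carbon: C3 carries a methyl group and a methoxy group, and C5 is a methylene end with two hydrogens.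

On the right side, the product `COC(=O)[N:8]1[CH2:5][C@@:3](C)(OC)[CH2:6][N:2]1C` is a saturated five-membered ring of two bonded nitrogens and three carbons. Both formal charges are gone, and N2 and N8 each have three single bonds. C3 is now a stereocentre, with the methyl group, the methoxy group, C5 and C6 as its four substituents, and the drawing fixes one configuration there.

A reaction energy is the difference between the separate, relaxed molecules of the two sides; the geometries come from B3LYP-D3(BJ)/def2-SVP and stay the same at both levels; electronic energies in the gas phase are used throughout. From B3LYP-D3(BJ)/def2-SVP to ωB97M-V/def2-TZVP this step's reaction energy goes from -43.1 kcal/mol to -45.0 kcal/mol: the reaction energy shifts by -1.9 kcal/mol. Over 238 counted steps of this class, the median shift is -1.9 kcal/mol and eight of ten fall between -2.9 kcal/mol and -0.7 kcal/mol; this step is among those counted and lies inside that span. As to a further step of the class, the reaction energy at ωB97M-V/def2-TZVP is estimated as the one at B3LYP-D3(BJ)/def2-SVP less 1.9 kcal/mol, usually to within 1.2 kcal/mol, that span's farthest reach from its median; that margin is on the change of level alone. On this step -43.1 kcal/mol less 1.9 kcal/mol gives -45.0 kcal/mol, which is the value computed at ωB97M-V/def2-TZVP to the tenth.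

How often such an estimate holds was counted on some computed cases of the class; for further cases it may hold less often.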